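`C[C:9]#[N+:6][S-:5].C/[CH:2]=[N:3]/c1ccc(Cl)cc1`

The bonds at issue are C9-C2 and S5-N3, in the step `C[C:9]#[N+:6][S-:5].C/[CH:2]=[N:3]/c1ccc(Cl)cc1>>C[C:9]1=[N:6][S:5][N:3](c2ccc(Cl)cc2)[C@H:2]1C`. As drawn, from left to right, this step is a 1,3-dipolar cycloaddition of a nitrile sulfide to an imine. This way round is one of two ways in which these two partners could add; calculation alone does not settle which way such partners take in an experiment.

On the left stand two separate molecules. The nitrile sulfide `C[C:9]#[N+:6][S-:5]` is an open chain of the atoms C9, N6 and S5, with a methyl group on C9; it is drawn with a triple bond between C9 and N6, a formal positive charge on N6 and a formal negative charge on S5. The imine `C/[CH:2]=[N:3]/c1ccc(Cl)cc1` has its double bond between C2 and N3; C2 carries a methyl group and a hydrogen, and N3 carries a para-chlorophenyl group. On the right stands one molecule, `C[C:9]1=[N:6][S:5][N:3](c2ccc(Cl)cc2)[C@H:2]1C`, which holds a five-membered ring. C9-C2 forms between the nitrile carbon and the imine carbon, and S5-N3 forms between the sulfur end and the imine nitrogen. C2-N3 drops to a single bond. C9-N6 is drawn as a double bond on the product side, where it was triple. No link between two atoms is lost outright as drawn. The formal charges on N6 and S5 are gone on the product side. C2 is a stereocentre in the product, drawn as one of its two mirror forms.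

Both reaction energies are taken between the separate, relaxed molecules of the two sides, the reactant side's energy being taken off the product side's; in this class two molecules become one; everything here is at B3LYP-D3(BJ)/def2-SVP in the gas phase, the geometries and harmonic frequencies too; free energies are for ideal gases at 298.15 K, each species at 1 atm. The electronic reaction energy of this step, -25.4 kcal/mol, becomes -9.3 kcal/mol in free energy: the correction amounts to +16.1 kcal/mol. +13.7 kcal/mol is the entropy term by itself: two freely moving molecules have become one, which trades translation and rotation for vibration; the remaining +2.4 kcal/mol of the correction comes from zero-point energy and thermal enthalpy. Over all 22,021 computed steps in which two molecules become one, whatever their class, none larger than 28 non-hydrogen atoms, the middle one of the corrections is +18.1 kcal/mol; four in five stay between +16.1 kcal/mol and +19.7 kcal/mol; where no class is known, add 18.1 kcal/mol to the electronic reaction energy and keep a margin of 2.0 kcal/mol. That count is mostly of cycloadditions, though, and a whole class of any kind can lie outside its margin, often at about 15 kcal/mol. The 69 steps counted for this class have their median correction at +17.5 kcal/mol, and four in five of the corrections lie between +15.9 kcal/mol and +18.8 kcal/mol; this step lies inside that range. With the class known, add 17.5 kcal/mol to a further step's electronic reaction energy to get the one in free energy, with a margin of 1.6 kcal/mol, that range's farthest reach from its median; a margin here is on the correction alone, not on the reaction energy's own accuracy. For this step the coarser estimate is -7.3 kcal/mol, the computed value -9.3 kcal/mol: 2.0 kcal/mol away, inside the coarser rule's margin of 2.0 kcal/mol. The class's rule, worked likewise: -25.4 kcal/mol plus 17.5 kcal/mol gives -7.9 kcal/mol, 1.4 kcal/mol from the computed -9.3 kcal/mol, inside the class's margin of 1.6 kcal/mol; of the two the class's rule lands nearer.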